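Question: for the shift of a methyl group in `C[C:9]([C:2](N)(O)[CH3:1])=[C:7]=N>>[H]/N=[C:7](/[C:9](C)=[C:2](/N)O)[CH3:1]`, what did a forecast made from the structures alone say about the barrier and the transition state, and what does the calculation give?

The forecaster could see the two drawn structures, the list of bonds that change, and the level and medium of the calculation. It saw none of the calculated numbers. The reactant is `C[C:9]([C:2](N)(O)[CH3:1])=[C:7]=N`. In it the methyl carbon C1 is bonded to C2, which also carries an amino group and a hydroxyl group. C2 is bonded to C9, and C9 is doubly bonded to C7, which is in turn doubly bonded to nitrogen. The product is `[H]/N=[C:7](/[C:9](C)=[C:2](/N)O)[CH3:1]`. Between the two pictures C1-C2 breaks and C1-C7 forms. C9-C7 drops to a single bond, and C2-C9 rises to a double bond. The reacting atoms C1, C2, C9 and C7 make a ring of four atoms at the transition state.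

The forecaster reasoned that a saturated methyl carbon bridging two centres at once has poor orbital overlap, so it expected the barrier to be large. It thought that C2 would take on cationic character as its bond to the methyl group stretches, and that the lone pairs of the amino and hydroxyl groups would stabilise this. It also judged that C7 would be electrophilic and would accept the methyl carbon with its bonding electrons. The forecaster concluded that the barrier should therefore be lowered from what a bare hydrocarbon would demand. On the geometry, the forecaster pictured the methyl carbon roughly between its two partners. It expected the breaking bond to be stretched somewhat less than the forming bond, because the donors should ease the departure from C2. The forming bond was expected to be long because the methyl group would have to approach the cumulated carbon from the side. The forecaster thought that the energy released should not push the geometry strongly toward the reactant, so it expected a central transition state.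

Now the calculation, geometry first. The saddle point shows C1-C2 at 2.28 Å and C1-C7 at 2.08 Å at the transition state. On how these two compare: C1-C7 at the transition state, 2.08 Å, is shorter than C1-C2, 2.28 Å. The forecaster's guess that the breaking bond would be stretched less than the forming bond did not hold. For what comes next, charges are IAO charges and bond orders are Wiberg bond orders in the IAO basis, at B3LYP-D3(BJ)/def2-SVP on the data set's geometries. The two bonds to the methyl carbon show a C1-C2 bond order of 0.31 at the transition state and a C1-C7 bond order of 0.42. The other two bonds of the ring show a C9-C7 bond order of 1.53 and a C2-C9 bond order of 1.04. On how far each has come: C1-C2 has made 69% of its change in bond order, and C1-C7 has made 41% of its change in bond order. On the average of the two: the two forming and breaking bonds have made 55% of their change in bond order on average. The charges that the calculation gives are -0.59 e on C1, 0.43 e on C2 and 0.21 e on C7.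

Then the energies; what follows is electronic energy at B3LYP-D3/TZVP in the gas phase wherever nothing else is named, with each barrier counted from the reactant as the data set optimised it on its own. The energies are the RGD1 data set's own, at B3LYP-D3/TZVP; the set assigned the saddle point to this reaction with a trained classifier and reports no path followed from it at a DFT level; bond orders and charges are ours, at B3LYP-D3(BJ)/def2-SVP on the data set's geometries. The data set lists this step in the opposite direction: the side told here as the reactant is the one that it lists as the product, and the barrier told here is counted from the data set's own energies of the saddle point and of that side. The calculation gives a 62.1 kcal/mol barrier in electronic energy at B3LYP-D3/TZVP in the gas phase (above the reactant as the data set optimised it on its own). For the two sides it gives a reaction energy in electronic energy at B3LYP-D3/TZVP in the gas phase (between the molecules of the two sides, each as the data set optimised it on its own) that comes to -13.0 kcal/mol. For the way back it gives a 75.1 kcal/mol reverse barrier in electronic energy at B3LYP-D3/TZVP in the gas phase (above the product as the data set optimised it on its own).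

The verdicts come item by item. On the barrier: the blind forecast of 40.0 kcal/mol for the barrier in electronic energy at B3LYP-D3/TZVP in the gas phase (above the reactant as the data set optimised it on its own) was 22.1 kcal/mol too low. On the breaking bond: the blind forecast of 2.05 Å for C1-C2 at the transition state was 0.23 Å too short. On the forming bond: the forecast of 2.20 Å for C1-C7 was 0.12 Å too long, which counts as a hit. On the position of the transition state: the blind forecast that the transition state would be central holds: this is a central transition state.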